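Take nothing on trust and start from the drawing: `COC(=O)[C@H]1[C@@H](Cl)[C@@H:4]2[CH:8]=[CH:3][C@H:6]1[C:7](=O)[O:9]2>>O=[C:7]=[O:9].COC(=O)[C@H]1[C@@H](Cl)[CH:4]=[CH:8][CH:3]=[CH:6]1`. C4 carries the ring oxygen O9, and the carbon next to C4 bears the chlorine. C6 carries the carbonyl carbon C7, and the carbon next to C6 bears the ester group. A double bond, C3-C8, links C4 to C6. The step drawn here, read from left to right, is a retro-Diels-Alder loss of carbon dioxide from the bicyclic adduct of a 2-pyrone and an alkene. Two bonds break, C4-O9 and C6-C7. C6-C3 and C8-C4 rise to double bonds, O9-C7 rises to a double bond, and C3-C8 drops to a single bond.

The forecaster pictured electrons moving in a cycle through C4, O9, C7, C6, C3 and C8. It concluded that the path should run in one stage with no intermediate. The forecaster reasoned that C4-O9 should be the weaker and more polar bond, so C4-O9 should change before C6-C7. It argued that C6-C7 would wait until the carbonyl group was on its way to carbon dioxide. The forecaster thought that forming carbon dioxide would release much energy, and that the transition state should be central. The forecaster assumed that the chlorine beside C4 would raise the barrier slightly.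

Each of these claims now goes to the calculation. From here on, energies are given in electronic energy at B3LYP-D3(BJ)/def2-SVP in the gas phase and a barrier is counted from the minimum at the reactant end of the path, unless something else is named. Also, by bond order is meant the Wiberg bond order in the IAO basis, by charge the IAO charge.

Does the path pause anywhere between its two ends? The blind forecast that the path would run in one stage holds: the path runs in one stage.

And what of C4-O9 and C6-C7 in mid-path? At 50% of the stretch of the path in which the bonds change, the electronic energy at B3LYP-D3(BJ)/def2-SVP in the gas phase is 34.1 kcal/mol above the minimum at the reactant end of the path, with C6-C7 at 1.80 Å (bond order 0.58), C4-O9 at 2.12 Å (0.32).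

Where does the transition state lie? The transition state is reached at 51% of the stretch of the path in which the bonds change. The blind forecast that the transition state would be central holds: the two breaking bonds have made 54% of their change in bond order at the transition state, on average: by that measure (under 40% early, over 60% late) it is central; where it lies on the way, in per cent of the stretch, is another measure.

Which of C4-O9 and C6-C7 moves sooner? The blind forecast that C4-O9 would change before C6-C7 along the path holds: along the path C4-O9 changes before C6-C7.

How far along the stretch does each of the two bonds reach its midpoint? C4-O9 has made half of its change by 40% of the stretch of the path in which the bonds change; C6-C7 has made half of its change by 57% of that stretch.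

And at the transition state itself, which of the two stands further on? C4-O9 is further along than C6-C7 at the transition state.

How high is the crest of the path? The calculation gives a 41.3 kcal/mol barrier above the minimum at the reactant end of the path, in electronic energy at ωB97M-V/def2-TZVP//B3LYP-D3(BJ)/def2-SVP in the gas phase, beside a 34.1 kcal/mol barrier above the minimum at the reactant end of the path, in electronic energy at B3LYP-D3(BJ)/def2-SVP in the gas phase. The blind forecast of 31.0 kcal/mol for the barrier in electronic energy above the minimum at the reactant end of the path at B3LYP-D3(BJ)/def2-SVP in the gas phase came out 3.1 kcal/mol too low.

What is left of C6-C7 and C4-O9 near the close of the stretch, with the ester group still next to C6 and the chlorine still next to C4? At 98% of the stretch of the path in which the bonds change, the electronic energy at B3LYP-D3(BJ)/def2-SVP in the gas phase is 11.6 kcal/mol above the minimum at the reactant end of the path, with C6-C7 at 2.37 Å (bond order 0.08), C4-O9 at 2.43 Å (0.03). At 98% of that stretch the path is not yet at its end: the energy there lies 27.0 kcal/mol above the minimum at the product end of the path. The calculation finds a reaction energy that comes to -15.4 kcal/mol between the minima at the two ends of the path, in electronic energy at B3LYP-D3(BJ)/def2-SVP in the gas phase.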